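Student: When someone quotes "the barrier" for this cycloaddition, which number do they mean?

Tutor: Look at the structures before any number. The ylide `C[N+:6](=[CH2:1])[CH2-:9]` has two methylene ends, C1 and C9, on either side of N6, and N6 carries a methyl group. The alkyne `C[C:4]#[CH:5]` has a methyl group on C4 and a hydrogen on C5. In the product `C[N:6]1[CH2:1][CH:5]=[C:4](C)[CH2:9]1` the bonds C1-C5 and C9-C4 are new bonds, C1-N6 drops to a single bond, and C5-C4 drops to a double bond. The reacting atoms form a ring of five atoms at the transition state.

What would one say from the drawings alone? The forecaster reasoned that an ylide bearing only a methyl group and hydrogens has almost no stabilizing delocalization and should be among the most reactive dipoles. It reasoned that the methyl group on the alkyne would push the barrier up a bit, but that the reactivity of the ylide should dominate. A small barrier was therefore expected. For the reaction energy, the forecaster argued that two new carbon-carbon single bonds are paid for with weak pi bonding. It thought that a charge-separated species becoming a neutral amine should release a great deal of energy.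

Now a convention is needed: barriers are counted from the separated molecules; unless something else is named they are given in electronic energy, in the gas phase, at ωB97M-V/def2-TZVP//B3LYP-D3(BJ)/def2-SVP. With that convention the saddle point has a barrier in electronic energy above the separated molecules at ωB97M-V/def2-TZVP//B3LYP-D3(BJ)/def2-SVP in the gas phase that comes to 1.6 kcal/mol. On the height of the climb, the blind forecast of 7.0 kcal/mol for the barrier in electronic energy above the separated molecules at ωB97M-V/def2-TZVP//B3LYP-D3(BJ)/def2-SVP in the gas phase lies 5.4 kcal/mol over the calculated value. The product side gives a reaction energy of -86.0 kcal/mol in electronic energy between the separate, relaxed molecules of the two sides at ωB97M-V/def2-TZVP//B3LYP-D3(BJ)/def2-SVP in the gas phase. The blind forecast of -78.0 kcal/mol for the reaction energy in electronic energy between the separate, relaxed molecules of the two sides at ωB97M-V/def2-TZVP//B3LYP-D3(BJ)/def2-SVP in the gas phase lies 8.0 kcal/mol over the calculated value.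

That was one starting point. The two partners also form a complex on the way in, and the same saddle point then shows a barrier in electronic energy above the complex of the two partners at ωB97M-V/def2-TZVP//B3LYP-D3(BJ)/def2-SVP in the gas phase that comes to 4.9 kcal/mol. The geometry's own level has both zeros too: counted from the complex of the two partners the barrier in electronic energy at B3LYP-D3(BJ)/def2-SVP in the gas phase is 4.3 kcal/mol higher than counted from the separated molecules. One caution: in a basis of this size each partner borrows the other's basis functions once the two are close, which lowers the complex and the transition state by a few kcal/mol against the separated molecules (basis-set superposition).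

Next, the method. The answer for the four levels is that keeping the structures of the saddle point and of the minima on both sides as B3LYP-D3(BJ)/def2-SVP gave them, the barrier in electronic energy above the separated molecules in the gas phase is -0.8 kcal/mol at B3LYP-D3(BJ)/def2-SVP, -1.8 kcal/mol at B3LYP-D3(BJ)/6-31G(d), 2.0 kcal/mol at ωB97X-D/6-311+G(d,p) and 1.6 kcal/mol at ωB97M-V/def2-TZVP. For one of the shifts, set against B3LYP-D3(BJ)/def2-SVP, ωB97X-D/6-311+G(d,p)//B3LYP-D3(BJ)/def2-SVP raises the barrier, counted from the separated molecules, by 2.7 kcal/mol, both in electronic energy in the gas phase. For another, set against B3LYP-D3(BJ)/def2-SVP, B3LYP-D3(BJ)/6-31G(d)//B3LYP-D3(BJ)/def2-SVP lowers the barrier, counted from the separated molecules, by 1.1 kcal/mol, both in electronic energy in the gas phase.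

Finally the medium, with two solvents in two models each. For acetonitrile, going from the gas phase to a conductor-like polarizable continuum model of acetonitrile at B3LYP-D3(BJ)/def2-SVP, in electronic energy, raises the barrier, counted from the separated molecules, by 2.3 kcal/mol. In the other model of the same solvent, going from the gas phase to the SMD (solvation model based on density) continuum model of acetonitrile at B3LYP-D3(BJ)/def2-SVP, in electronic energy, raises the barrier, counted from the separated molecules, by 1.5 kcal/mol. Turning to toluene, going from the gas phase to a conductor-like polarizable continuum model of toluene at B3LYP-D3(BJ)/def2-SVP, in electronic energy, raises the barrier, counted from the separated molecules, by 1.3 kcal/mol. And going from the gas phase to the SMD (solvation model based on density) continuum model of toluene at B3LYP-D3(BJ)/def2-SVP, in electronic energy, moves the barrier, counted from the separated molecules, by 0.7 kcal/mol, which counts as about the same.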